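`N#CC[N+:8]([B-:5](Cl)(Cl)[CH2:9][CH:7]=[CH2:1])=[CH2:6]>>N#CC[N:8]([B:5](Cl)Cl)[CH2:6][CH2:1][CH:7]=[CH2:9]`

`CC(C)(C)[N+:8]([B-:5](Cl)(Cl)[CH2:9][CH:7]=[CH2:1])=[CH2:6]>>CC(C)(C)[N:8]([B:5](Cl)Cl)[CH2:6][CH2:1][CH:7]=[CH2:9]`

Each of the two reactions drawn here, read from left to right, is a transfer of the allyl group from boron to the imine carbon within the adduct of an allylborane with an imine, over a ring of six, giving an aminoborane.

Both members share one reacting core. N8 carries a double bond to the methylene carbon C6 and a single bond to B5, and B5 holds two chlorine atoms and the allyl chain C9, C7, C1, whose double bond joins C7 to the terminal carbon C1. As drawn, N8 bears a formal positive charge and B5 a formal negative one. In the same step in each member, the new bond C1-C6 forms and C9-B5 breaks. C1-C7 drops to a single bond, C7-C9 rises to a double bond, and N8-C6 drops to a single bond. The ring runs through C6, N8, B5, C9, C7 and C1, and at the transition state it has the chair form. The one group that differs stands directly on N8, itself a reacting atom and an end of N8-C6. In the cyanomethyl member this group is a methylene carbon bearing the cyano group; in the tert-butyl member it is a quaternary carbon bearing three methyl groups. Its own bond to N8 neither forms nor breaks. Each product is an uncharged aminoborane: N8 carries B5 with its two chlorine atoms, the varied group, and a chain of four carbons, C6, C1, C7 and C9.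

The two barriers have the same kind of zero: the reactant at its lowest located minimum; at 1.0 kcal/mol or less a gap counts as too close to call; each structure is optimised at B3LYP-D3(BJ)/def2-SVP, and the harmonic frequencies are computed on it at the same level; the level B3LYP-D3(BJ)/def2-SVP and the gas phase apply to every barrier here; the free energies are for 298.15 K, each molecule taken as an ideal gas at 1 atm. In electronic energy, the cyanomethyl member has a barrier of 2.9 kcal/mol and the tert-butyl member one of 7.9 kcal/mol, a gap of 5.0 kcal/mol with the cyanomethyl member as the lower. In free energy the barrier is 5.1 kcal/mol for the cyanomethyl member and 9.7 kcal/mol for the tert-butyl member; the gap is 4.6 kcal/mol, and the lower barrier is the cyanomethyl member's. Going from electronic energy to free energy, the barrier of the cyanomethyl member moves by +2.2 kcal/mol, that of the tert-butyl member by +1.8 kcal/mol; taken as the tert-butyl member's barrier less the cyanomethyl member's, the gap is +5.0 kcal/mol in electronic energy and +4.6 kcal/mol in free energy, a move of 0.4 kcal/mol. Taking the counted pairs of the class together, 101 pairs of 97 reactions, by size, the median move is 1.6 kcal/mol for a barrier and 0.3 kcal/mol for a gap, and eight gaps of ten move by 0.7 kcal/mol or less; among the 71 pairs with a called gap in electronic energy the order is the same in free energy for 64, the other way round for none and too close to call for 7; this pair is one of those counted. As for a further pair of this class, the estimate of the gap in free energy is the gap in electronic energy, to within 0.7 kcal/mol in eight cases of ten; against a gap's 0.3 kcal/mol, a barrier's own median move is 1.6 kcal/mol: twice as much or more; how true the harmonic treatment is lies outside these numbers. This pair's own move of the gap, 0.4 kcal/mol, lies within the 0.7 kcal/mol that covers eight cases of ten; the pair's order holds: the cyanomethyl member has the lower barrier in electronic energy and in free energy.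

How often such an estimate holds was counted on some computed cases of the class; for further cases it may hold less often.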